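`C/[N:4]=[CH:1]/C[C:5](=O)[NH2:2]`

The bonds to be made and broken among N2, C1, N4 and C5 can be read from the labelled reaction `C/[N:4]=[CH:1]/C[C:5](=O)[NH2:2]>>C[N:4]1[C:5](=O)C[C@H:1]1[NH2:2]`.

This step is classed by the bonds that change in it: two carbon-nitrogen bonds form, a carbon-nitrogen bond breaks and a carbon-nitrogen double bond becomes a single bond; the other members are steps that start from one molecule, taken from a public data set and computed anew, that share this pattern. The class takes in which changing bonds share an atom and leaves out all else in a structure; in size the members go up to 10 non-hydrogen atoms.

N2-C1 forms and C5-N4 forms, C5-N2 breaks, and C1-N4 drops to a single bond. The reactant is one open-chain molecule, an imine and a primary amide joined through a methylene carbon. N4 bears a methyl group and is double-bonded to C1, which also carries one hydrogen and the methylene carbon. C5 is the amide carbonyl carbon: it bears the oxygen, the methylene carbon and N2, an amino nitrogen with two hydrogens. At the saddle point the reacting atoms N2, C1, N4 and C5 form a ring of four atoms. The product is a beta-lactam, and its new ring of four atoms holds N4, C5, the methylene carbon and C1. The carbonyl carbon C5 now bears N4 in place of N2, and N4 is an amide nitrogen that keeps its methyl group. C1 is a stereocentre, drawn with one configuration, and bears the amino group N2, N4, one hydrogen and the methylene carbon.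

Measured from the minimum at the reactant end of the path, the two barriers share one level, B3LYP-D3(BJ)/def2-SVP in the gas phase, which also gave geometries and harmonic frequencies; in this class one molecule passes through the saddle point. To the electronic barrier is added the change in zero-point energy, the energy that a molecule's vibrations keep even at absolute zero. This step has an electronic barrier of 80.8 kcal/mol; with zero-point energy it stands at 79.5 kcal/mol: a correction of -1.3 kcal/mol. -1.9 kcal/mol is the median correction over 97 of the class's steps, and -3.4 kcal/mol to -1.0 kcal/mol holds four in five of them; the step told here lies inside that range. Taking 1.9 kcal/mol off the electronic barrier of each of these steps gave the one with zero-point energy to within 1.5 kcal/mol in at least four cases in five: the margin to keep. Tried on this step: 80.8 kcal/mol with 1.9 kcal/mol taken off comes to 78.9 kcal/mol; the calculation gives 79.5 kcal/mol: 0.6 kcal/mol off, inside the margin.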